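`Cl[C:9]#[N+:4][N-:6]c1ccccc1.c1coc([C:8]#[N:5])n1>>Cl[c:9]1[n:4][n:6](-c2ccccc2)[c:8](-c2ncco2)[n:5]1`

`c1ccc([N-:6][N+:4]#[CH:9])cc1.c1coc([C:8]#[N:5])n1>>c1ccc(-[n:6]2[n:4][cH:9][n:5][c:8]2-c2ncco2)cc1`

The two reactions shown share their class: either one, taken from left to right as drawn, is a 1,3-dipolar cycloaddition of a nitrile imine to a cyano group.

One atom on C9 is all that differs: the chloro member carries a chlorine there, the hydrogen member a hydrogen. On the left-hand side of each reaction stand two molecules. One is an open chain of three atoms, C9 triple-bonded to N4 and N4 singly bonded to N6, with a formal plus on N4, a formal minus on N6 and a phenyl ring on N6. The other is an oxazole ring that carries a cyano group, C8 triple-bonded to N5, with C8 attached to the ring. On the right-hand side stands a single molecule with no formal charges: a new five-membered ring of C9, N4, N6, C8 and N5, with the phenyl ring on N6 and the oxazole ring on C8. Two bonds form, C9-N5 and N6-C8, and these are the bonds the right-hand side has that the left-hand side has not. No bond breaks as drawn: C9-N4 and N5-C8, triple bonds on the left-hand side, stand as ring bonds on the right-hand side. The changed group sits directly on an atom whose bonds change. On the left-hand side it is on C9, the end of the open chain, bonded to N4; on the right-hand side it is on C9, the ring carbon between N4 and N5.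

What is compared throughout is the reaction energy at B3LYP-D3(BJ)/def2-SVP in the gas phase; lower means more negative or less positive, and a lower member is named only where the two differ by more than 1.0 kcal/mol; one definition serves both members: right-hand side less left-hand side, taken between the separate, relaxed molecules of the two sides; the four numbers rest on the structures optimised at B3LYP-D3(BJ)/def2-SVP, on which the harmonic frequencies are computed at the same level; in the zero-point-corrected energy each molecule's electronic energy is raised by the zero-point energy of its harmonic vibrations. The chloro member's reaction energy in electronic energy amounts to -86.5 kcal/mol, the hydrogen member's to -82.4 kcal/mol; the chloro member's reaction energy is the lower of the two, by 4.1 kcal/mol. In the zero-point-corrected energy, -82.0 kcal/mol is computed as the reaction energy of the chloro member, -77.0 kcal/mol as that of the hydrogen member; the chloro member's reaction energy is the lower of the two, by 5.0 kcal/mol. The difference, the hydrogen member's reaction energy less the chloro member's, is itself a reaction energy: that of a formal exchange, the hydrogen member's reaction run forwards and the chloro member's run backwards. The step from electronic energy to the zero-point-corrected energy changes the reaction energy of the chloro member by +4.5 kcal/mol and that of the hydrogen member by +5.4 kcal/mol: the difference goes from +4.1 kcal/mol to +5.0 kcal/mol, a change of 0.9 kcal/mol. The count for this class covers 30 pairs built from 34 reactions: the median shift of a reaction energy is 5.5 kcal/mol in size, the median change of a difference 0.2 kcal/mol; eight in ten differences change by 0.4 kcal/mol or less; 20 pairs can be ranked in electronic energy, and in the zero-point-corrected energy the ranking is unchanged in 20, reversed in none and lost, as too close, in none; this pair was itself counted. For a pair of the class that was not counted, take the difference as it stands in electronic energy and use that value in the zero-point-corrected energy: eight pairs out of ten stay within 0.4 kcal/mol; in 20 of the 20 ranked pairs the lower member stays the same; one reaction energy alone shifts by 5.5 kcal/mol in the median, at least double the 0.2 kcal/mol of a difference; the 0.4 kcal/mol reflects how the differences scatter, not how accurate the harmonic treatment is. This pair's own difference changes by 0.9 kcal/mol between the two settings, outside the rule's 0.4 kcal/mol; the chloro member stays the lower member, in electronic energy and in the zero-point-corrected energy.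

How often such an estimate holds was counted on some computed cases of the class; for further cases it may hold less often.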